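How does the step `CC[C@H:9]1[C:8](=O)[CH:5]=[C:2]1C>>CC/[CH:9]=[C:2](/C)[CH:5]=[C:8]=O` run along its path from the reactant end to the product end, and where on that path does its transition state lie?

One bond has to break: C8-C9. No bond forms between atoms that were apart in the reactant. The other changes are changes of order. C8-C5 rises to a double bond. C2-C9 rises to a double bond. C5-C2 drops to a single bond.

The reactant holds a ring of four carbon atoms. Going round it, the labels run C9, C8, C5, C2 and back to C9. C8 is the carbonyl carbon, C5 carries a hydrogen, C2 carries the methyl group, and C9 carries the ethyl group and a hydrogen. C9 is a stereocentre in the reactant, and in the product it is an alkene carbon. Opening the ring at C8-C9 leaves a chain of the same four carbons, in the sequence C9, C2, C5, C8. The carbon-oxygen double bond at C8 is drawn on both sides, and so are the methyl group on C2 and the ethyl group on C9. C8 ends up with two double bonds, one to C5 and one to oxygen. No atom arrives or leaves.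

The step drawn here, read from left to right, is an electrocyclic ring opening of a cyclobutenone to a vinylketene.

That leaves questions the drawn structures cannot answer. Where does the transition state lie? How high is the barrier? How far has C8-C9 stretched at the transition state? In how many stages does the path run? How do the energies of its two ends compare?

The bond to watch along the path is C8-C9. What follows is electronic energy at B3LYP-D3(BJ)/def2-SVP in the gas phase wherever nothing else is named, with each barrier counted from the minimum at the reactant end of the path. By bond order is meant the Wiberg bond order in the IAO basis.

The place to look is the ring bond itself. 1% into the stretch of the path in which the bonds change, the electronic energy at B3LYP-D3(BJ)/def2-SVP in the gas phase stands at 10.8 kcal/mol above the minimum at the reactant end of the path; C8-C9 is 1.64 Å long (bond order 0.86).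

Next, the look goes to the top of the climb. The transition state comes at 54% of the stretch of the path in which the bonds change, and judged by how far the bond changes have come, the transition state is central. The ring bond is again what to read there: 54% into the stretch of the path in which the bonds change, the electronic energy at B3LYP-D3(BJ)/def2-SVP in the gas phase stands at 29.2 kcal/mol above the minimum at the reactant end of the path; C8-C9 is 2.12 Å long (bond order 0.41). The climb comes out as a barrier of 29.2 kcal/mol in electronic energy above the minimum at the reactant end of the path at B3LYP-D3(BJ)/def2-SVP in the gas phase. Beside it stands a barrier of 31.8 kcal/mol in electronic energy above the minimum at the reactant end of the path at ωB97M-V/def2-TZVP//B3LYP-D3(BJ)/def2-SVP in the gas phase.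

For the ring bond on its own scale, C8-C9 is half changed at 48% of the stretch of the path in which the bonds change. As for the shape of the energy profile, the path runs in one stage.

Beyond the saddle point, the ring bond is still the thing to look at. 75% into the stretch of the path in which the bonds change, the electronic energy at B3LYP-D3(BJ)/def2-SVP in the gas phase stands at 25.6 kcal/mol above the minimum at the reactant end of the path; C8-C9 is 2.31 Å long (bond order 0.21). The point at 75% of that stretch is not the path's end: its energy stands 25.8 kcal/mol above the minimum at the product end of the path. The step has a reaction energy of -0.2 kcal/mol in electronic energy between the minima at the two ends of the path at B3LYP-D3(BJ)/def2-SVP in the gas phase.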